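`O=C(C(F)(F)F)[C:9]#[N+:7][S-:2].C[CH:5]=[O:4]`

A trifluoroacetyl group sits on C9, and a methyl group and a hydrogen sit on C5, in the reaction as drawn: `O=C(C(F)(F)F)[C:9]#[N+:7][S-:2].C[CH:5]=[O:4]>>C[C@H:5]1[C:9](C(=O)C(F)(F)F)=[N:7][S:2][O:4]1`. As drawn, from left to right, this step is a 1,3-dipolar cycloaddition of a nitrile sulfide to a carbonyl group. This way round is one of two ways in which these two partners could add; calculation alone does not settle which way such partners take in an experiment. The left side holds two molecules. The nitrile sulfide is a short open chain in which C9 has a triple bond to N7 and N7 has a single bond to S2; the drawing puts a formal plus charge on N7 and a formal minus charge on S2, and S2 carries nothing beyond N7. Its partner is acetaldehyde, whose C5 has a double bond to O4. The right side holds one molecule, a five-membered ring with no formal charges. Two bonds form: C9-C5 joins the two carbons, and S2-O4 joins sulfur to oxygen. No pair of atoms comes apart. C5-O4 drops to a single bond, and C9-N7 is drawn as a double bond in the product. C9 now has three neighbours: C5, N7 and the carbonyl carbon of the trifluoroacetyl group. C5 now has four different neighbours: the methyl carbon, a hydrogen, O4 and C9, and the product is drawn with one defined configuration at that centre. Each reaction energy is taken between the separate, relaxed molecules of the two sides; the energies are electronic, in the gas phase; only the level of the energy changes: the geometries are those of B3LYP-D3(BJ)/def2-SVP. This step's reaction energy is -21.8 kcal/mol at B3LYP-D3(BJ)/def2-SVP and -23.7 kcal/mol at B3LYP-D3(BJ)/def2-TZVP; the shift is -1.9 kcal/mol. Among the 63 steps counted for this class, the shift has its median at +2.9 kcal/mol; +2.2 kcal/mol to +3.5 kcal/mol holds eight of ten; this step, not one of those counted, lies under that span. For a further step of this class, add 2.9 kcal/mol to the value at B3LYP-D3(BJ)/def2-SVP, and the result estimates its reaction energy at B3LYP-D3(BJ)/def2-TZVP, usually to within 0.7 kcal/mol (how far the span above reaches from its median); such a margin covers the move from one level to the other and says nothing of the error left at the second. On this step: -21.8 kcal/mol plus 2.9 kcal/mol gives -18.9 kcal/mol; the calculation at B3LYP-D3(BJ)/def2-TZVP has -23.7 kcal/mol; 4.8 kcal/mol apart, outside the margin.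

How often such an estimate holds was counted on some computed cases of the class; for further cases it may hold less often.

B3LYP-D3(BJ)/def2-TZVP puts this step's reaction energy too high: on the same geometries ωB97M-V/def2-TZVP gives -35.1 kcal/mol.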